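The bonds at stake can be read from `CO[C@H:7]1[C:1](=O)[CH:5]=[C:2]1c1ccccc1Cl>>CO/[CH:7]=[C:2](/c1ccccc1Cl)[CH:5]=[C:1]=O`. The reactant holds a four-membered ring. C1-C7 breaks, and that ring opens. C2-C7 rises to a double bond, C1-C5 rises to a double bond, and C5-C2 drops to a single bond. No new bond joins atoms that were apart. The methoxy group stays on C7, the chlorophenyl group stays on C2, and the carbonyl oxygen stays on C1.

The step drawn here, read from left to right, is an electrocyclic ring opening of a cyclobutenone to a vinylketene.

How high is the barrier of this step, and what does that one figure leave open? From which point is it counted, how does it answer to a change of level with the structures kept, and does a surrounding medium move it?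

What follows is electronic energy at ωB97M-V/def2-TZVP on geometries from B3LYP-D3(BJ)/def2-SVP in the gas phase, with each barrier counted from the reactant at its lowest located minimum, wherever nothing else is named. On that count the step has to pass a barrier of 37.9 kcal/mol in electronic energy above the reactant at its lowest located minimum at ωB97M-V/def2-TZVP//B3LYP-D3(BJ)/def2-SVP in the gas phase.

Which zero stands behind that figure, and is there another? The minimum at the reactant end of the path is a starting point of its own, and counted from it the calculation arrives at a barrier of 36.0 kcal/mol in electronic energy above the minimum at the reactant end of the path at ωB97M-V/def2-TZVP//B3LYP-D3(BJ)/def2-SVP in the gas phase.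

What happens when the saddle point and the minima stay as they are and only the energy method is exchanged? Keeping the structures of the saddle point and of the minima on both sides as B3LYP-D3(BJ)/def2-SVP gave them, the barrier in electronic energy above the reactant at its lowest located minimum in the gas phase is 34.1 kcal/mol at B3LYP-D3(BJ)/def2-SVP, 36.1 kcal/mol at B3LYP/6-31G(d), 34.3 kcal/mol at B3LYP-D3(BJ)/6-31G(d), 38.1 kcal/mol at ωB97X-D/def2-TZVP and 37.9 kcal/mol at ωB97M-V/def2-TZVP.

How far do these values stand from the one at the level of the geometries themselves? Take three of them in turn. To begin, with B3LYP-D3(BJ)/def2-SVP as the reference, B3LYP/6-31G(d)//B3LYP-D3(BJ)/def2-SVP gives a barrier, counted from the reactant at its lowest located minimum, that is 2.0 kcal/mol higher, in electronic energy in the gas phase. Next, with B3LYP-D3(BJ)/def2-SVP as the reference, B3LYP-D3(BJ)/6-31G(d)//B3LYP-D3(BJ)/def2-SVP moves the barrier, counted from the reactant at its lowest located minimum, by no more than 0.2 kcal/mol, in electronic energy in the gas phase: the two values count as about the same. Then, with B3LYP-D3(BJ)/def2-SVP as the reference, ωB97X-D/def2-TZVP//B3LYP-D3(BJ)/def2-SVP gives a barrier, counted from the reactant at its lowest located minimum, that is 4.0 kcal/mol higher, in electronic energy in the gas phase.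

Does a continuum around the molecule move the barrier? Here the calculation stays with the level of the geometries and exchanges the medium, with two solvents and two models of each. Take the first solvent. At B3LYP-D3(BJ)/def2-SVP, in electronic energy, a conductor-like polarizable continuum model of acetonitrile in place of the gas phase moves the barrier, counted from the reactant at its lowest located minimum, by 0.3 kcal/mol: the two values count as about the same. Its second model comes next. At B3LYP-D3(BJ)/def2-SVP, in electronic energy, the SMD (solvation model based on density) continuum model of acetonitrile in place of the gas phase moves the barrier, counted from the reactant at its lowest located minimum, by 0.6 kcal/mol: the two values count as about the same. Now the other solvent. At B3LYP-D3(BJ)/def2-SVP, in electronic energy, a conductor-like polarizable continuum model of toluene in place of the gas phase moves the barrier, counted from the reactant at its lowest located minimum, by 0.2 kcal/mol: the two values count as about the same. Its second model comes last. At B3LYP-D3(BJ)/def2-SVP, in electronic energy, the SMD (solvation model based on density) continuum model of toluene in place of the gas phase moves the barrier, counted from the reactant at its lowest located minimum, by 0.7 kcal/mol: the two values count as about the same.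

Where does the step lead? It ends at the open chain `CO/[CH:7]=[C:2](\[CH:5]=[C:1]=O)c1ccccc1Cl`, with C1 doubly bonded to both C5 and oxygen, and C7 doubly bonded to C2. The chain carries the methoxy group at one end and the carbonyl oxygen at the other.

The calculation assigns the step a reaction energy that comes to 0.6 kcal/mol in electronic energy between the minima at the two ends of the path at B3LYP-D3(BJ)/def2-SVP in the gas phase. The step also has a reaction energy that comes to 2.9 kcal/mol in electronic energy between the minima at the two ends of the path at ωB97M-V/def2-TZVP//B3LYP-D3(BJ)/def2-SVP in the gas phase.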